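The question is what the barrier of the step `C[N:8]=[N+:4]=[N-:7].COB(OC)/[CH:2]=[CH:5]/C>>COB(OC)[C@@H:2]1[N:7]=[N:4][N:8](C)[C@H:5]1C` comes to, and which numbers that word can stand for.

In the drawing, C2 carries a boron atom with two methoxy groups, and C5 carries a methyl group. C2 and C5 are joined by the double bond of the alkene. In the azide, N8 carries a methyl group, N4 is the central nitrogen and N7 is the free terminal nitrogen. N8-C5 and N7-C2 form, so a five-membered ring closes, and C5-C2 and N8-N4 each drop to a single bond. As drawn, from left to right, this step is a 1,3-dipolar cycloaddition of an azide to an alkene.

From the structures one would expect the boron substituent to matter most. The forecaster reasoned that the empty p orbital on boron would conjugate with the double bond and lower the unoccupied orbital of the alkene. It expected the two methoxy groups to damp this activation somewhat. The forecaster concluded that the barrier should lie below that of a plain alkyl-substituted alkene. For the overall energy change, the forecaster reasoned that two pi bonds would be traded for two new single bonds. It expected the lost conjugation between boron and the alkene to cost only a little. The forecaster concluded that the step should release a good deal of energy.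

Any figure needs a convention. Unless the sentence names something else, read every energy as electronic energy at ωB97M-V/def2-TZVP on geometries from B3LYP-D3(BJ)/def2-SVP in the gas phase and every barrier as measured from the separated molecules.

The starting point is the bare electronic energy, for which the calculation gives a 15.8 kcal/mol barrier above the separated molecules, in electronic energy at ωB97M-V/def2-TZVP//B3LYP-D3(BJ)/def2-SVP in the gas phase. The blind forecast of 22.0 kcal/mol for the barrier in electronic energy above the separated molecules at ωB97M-V/def2-TZVP//B3LYP-D3(BJ)/def2-SVP in the gas phase proved 6.2 kcal/mol too high.

All the numbers from here on belong to this same saddle point. Zero-point energy is the vibrational energy that a molecule keeps even at absolute zero. With this term included, the saddle point stands at a 17.0 kcal/mol barrier above the separated molecules, in electronic energy with zero-point energy at ωB97M-V/def2-TZVP//B3LYP-D3(BJ)/def2-SVP in the gas phase. Enthalpy is the next kind, and it comes to a 16.3 kcal/mol barrier above the separated molecules, in enthalpy at ωB97M-V/def2-TZVP//B3LYP-D3(BJ)/def2-SVP in the gas phase.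

Free energy follows, and here the calculation arrives at a 30.0 kcal/mol barrier above the separated molecules, in free energy (harmonic, 1 atm) at ωB97M-V/def2-TZVP//B3LYP-D3(BJ)/def2-SVP in the gas phase. A separate treatment of the low modes gives a 30.4 kcal/mol barrier above the separated molecules, in free energy (low modes after Grimme, 1 atm) at ωB97M-V/def2-TZVP//B3LYP-D3(BJ)/def2-SVP in the gas phase. The standard state is the remaining choice. Applied to the harmonic treatment, it gives a 28.1 kcal/mol barrier above the separated molecules, in free energy (harmonic, 1 M) at ωB97M-V/def2-TZVP//B3LYP-D3(BJ)/def2-SVP in the gas phase. Applied to the treatment of the low modes, it gives a 28.5 kcal/mol barrier above the separated molecules, in free energy (low modes after Grimme, 1 M) at ωB97M-V/def2-TZVP//B3LYP-D3(BJ)/def2-SVP in the gas phase.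

What remains is where the step leads.

The path ends with a reaction energy that comes to -25.1 kcal/mol between the minima at the two ends of the path, in electronic energy at ωB97M-V/def2-TZVP//B3LYP-D3(BJ)/def2-SVP in the gas phase.

The geometry method gives a reaction energy that comes to -20.2 kcal/mol between the minima at the two ends of the path, in electronic energy at B3LYP-D3(BJ)/def2-SVP in the gas phase.

The separated molecules show a reaction energy that comes to -30.8 kcal/mol between the separate, relaxed molecules of the two sides, in electronic energy at ωB97M-V/def2-TZVP//B3LYP-D3(BJ)/def2-SVP in the gas phase.

The blind forecast of -31.0 kcal/mol for the reaction energy in electronic energy between the separate, relaxed molecules of the two sides at ωB97M-V/def2-TZVP//B3LYP-D3(BJ)/def2-SVP in the gas phase proved 0.2 kcal/mol too low, which counts as a hit.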